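`C[C@@H:7]1[C:6](=[O:1])[CH2:5][CH:8]=[C:3]1c1ccccc1`

Notes to self: start from the drawing. C6 is the ketone carbon, double-bonded to O1. One ring neighbour, C7, carries a methyl group and one hydrogen and is a drawn stereocentre; the other, C5, is a methylene carbon with two hydrogens. C7 is also bonded to C3, which bears the phenyl group, and C5 to C8, a ring carbon with one hydrogen. C3 and C8 share the carbon-carbon double bond of the reactant. The reaction as drawn: `C[C@@H:7]1[C:6](=[O:1])[CH2:5][CH:8]=[C:3]1c1ccccc1>>C/[CH:7]=[C:3](/c1ccccc1)[CH:8]=[CH2:5].[C-:6]#[O+:1]`. The step drawn here, read from left to right, is a cheletropic loss of carbon monoxide from a cyclic ketone to a diene. The left side is one molecule, `C[C@@H:7]1[C:6](=[O:1])[CH2:5][CH:8]=[C:3]1c1ccccc1`, a five-membered ring ketone. The right side is two molecules: the open-chain diene `[CH2:5]=[CH:8]/[C:3](=[CH:7]\C)c1ccccc1` and carbon monoxide, `[C-:6]#[O+:1]`. C7-C6 breaks and C5-C6 breaks, and C6 leaves with O1. No pair of atoms unbonded on the left is bonded on the right. C7-C3 rises to a double bond, C8-C5 rises to a double bond, and C3-C8 drops to a single bond. C6-O1, double in the ketone, is drawn triple in carbon monoxide, with a formal minus charge on C6 and a formal plus charge on O1.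

Each reaction energy is taken between the separate, relaxed molecules of the two sides; one set of geometries, optimised at B3LYP-D3(BJ)/def2-SVP, serves both levels; electronic energies in the gas phase are used throughout. This step's reaction energy is 25.6 kcal/mol at M06-2X/def2-TZVP and 26.9 kcal/mol at ωB97M-V/def2-TZVP; the shift is +1.3 kcal/mol. In this class, with 454 steps counted, the same change of level shifts the reaction energy by +1.8 kcal/mol in the median, by +1.0 kcal/mol to +2.6 kcal/mol in eight of ten; this step, one of those counted, lies inside that span. Given a further step of the class, add 1.8 kcal/mol to the value at M06-2X/def2-TZVP, and the result estimates that step's reaction energy at ωB97M-V/def2-TZVP, usually to within 0.8 kcal/mol, that span's farthest reach from its median; the margin tells how well the one level can stand in for the other in this class, not how accurate either is. On this step: 25.6 kcal/mol plus 1.8 kcal/mol gives 27.4 kcal/mol; the value computed at ωB97M-V/def2-TZVP is 26.9 kcal/mol, a gap of 0.5 kcal/mol, inside the margin.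

How often such an estimate holds was counted on some computed cases of the class; for further cases it may hold less often.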